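Start with the groups around the reacting atoms in `CCC=[C:8]=[O:6].CC(C)[C:3](C)=[C:4]=O>>CC/C=[C:8]1\[O:6][C:4](=O)[C@@:3]1(C)C(C)C`. On the left stand two ketenes. In the first, C8 is the central carbon with O6 as its oxygen, and the end carbon next to C8 carries an ethyl group and a hydrogen. In the second, C3 is the end carbon and bears a methyl group and an isopropyl group, while C4 beside it is the central carbon with its own oxygen.

On the right, a four-membered ring is built from C3, C4, O6 and C8. C3 keeps its methyl and isopropyl groups, C4 keeps its oxygen as a ring carbonyl, and the carbon with the ethyl group hangs on C8 by a double bond outside the ring. Reading across the arrow, C3-C8 forms, C4-O6 forms, C3-C4 drops to a single bond and C8-O6 drops to a single bond. As drawn, from left to right, this step is a [2+2] cycloaddition of two ketenes to a 4-alkylidene beta-lactone (the diketene type).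

The saddle point of this step and the minima on both sides were optimised at B3LYP-D3(BJ)/def2-SVP, and every other level here is a single point on those geometries. How high is the barrier at that level? What do the other levels give for this saddle point, and how far do their barriers lie from the first one? Barriers are counted from the separated molecules; unless something else is named they are given in electronic energy, in the gas phase, at B3LYP-D3(BJ)/def2-SVP. For the two ketenes to reach the saddle point, the calculation gives a barrier of 16.1 kcal/mol in electronic energy above the separated molecules at B3LYP-D3(BJ)/def2-SVP in the gas phase. One single point returns a barrier of 16.9 kcal/mol in electronic energy above the separated molecules at M06-2X/6-311+G(d,p)//B3LYP-D3(BJ)/def2-SVP in the gas phase. The other single point returns a barrier of 18.8 kcal/mol in electronic energy above the separated molecules at ωB97X-D/def2-TZVP//B3LYP-D3(BJ)/def2-SVP in the gas phase.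

Now the whole step, from the two ketenes to the ring. The calculation has a -33.9 kcal/mol reaction energy in electronic energy between the separate, relaxed molecules of the two sides at B3LYP-D3(BJ)/def2-SVP in the gas phase. The first single point comes with a -32.8 kcal/mol reaction energy in electronic energy between the separate, relaxed molecules of the two sides at M06-2X/6-311+G(d,p)//B3LYP-D3(BJ)/def2-SVP in the gas phase. The second comes with a -33.2 kcal/mol reaction energy in electronic energy between the separate, relaxed molecules of the two sides at ωB97X-D/def2-TZVP//B3LYP-D3(BJ)/def2-SVP in the gas phase.

Back to the barrier, and to the distance of each single point from the level of the geometry. In the calculation, going from B3LYP-D3(BJ)/def2-SVP to M06-2X/6-311+G(d,p)//B3LYP-D3(BJ)/def2-SVP, in electronic energy in the gas phase, moves the barrier, counted from the separated molecules, by 0.8 kcal/mol, which counts as about the same. For the second single point, going from B3LYP-D3(BJ)/def2-SVP to ωB97X-D/def2-TZVP//B3LYP-D3(BJ)/def2-SVP, in electronic energy in the gas phase, raises the barrier, counted from the separated molecules, by 2.7 kcal/mol.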